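Two bonds have to be broken in `CC[C@:2]1(c2cccc(Cl)c2)[CH2:5][C:4](=O)[O:3]1>>CC[C:2](c1cccc(Cl)c1)=[O:3].O=[C:4]=[CH2:5]`, C5-C2 and O3-C4, and two others, C5-C4 and C2-O3, have to become double bonds. As drawn, from left to right, this step is a [2+2] cycloreversion of a beta-lactone to a ketene and a carbonyl compound. The reactant `CC[C@:2]1(c2cccc(Cl)c2)[CH2:5][C:4](=O)[O:3]1` is a beta-lactone, a cyclic ester with a four-membered ring. Its ring runs through the quaternary carbon C2, the ring oxygen O3, the carbonyl carbon C4 and the methylene carbon C5, and the bond from C5 to C2 closes it. C2 is a stereocentre: besides O3 and C5 it carries an ethyl group and a phenyl ring with chlorine at the meta position. C4 carries the exocyclic carbonyl oxygen, and O3-C4 is the single bond of the ester that links the ring oxygen to the carbonyl carbon. C5 carries two hydrogens and no other substituent. The two bonds that break lie opposite each other in the ring: C5-C2 joins the substituted carbon to the methylene carbon, and O3-C4 joins the ring oxygen to the carbonyl carbon. The remaining two ring bonds, C5-C4 and C2-O3, also lie opposite each other, and each of them ends up in a different product. The ethyl group, the aryl ring and its chlorine take part in none of the bond changes. One ring thus gives two open molecules. In the ketone `CC[C:2](=[O:3])c1cccc(Cl)c1`, C2-O3 rises to a double bond, and C2 bears O3, the ethyl group and the chlorinated aryl ring, its stereocentre gone. In the ketene `[CH2:5]=[C:4]=O`, C5-C4 rises to a double bond, and C4 is bonded to C5 and to the oxygen of the original carbonyl group. B3LYP-D3(BJ)/def2-SVP for energies, geometries and harmonic frequencies alike, an ideal gas at 298.15 K and 1 atm; in this class one molecule passes through the saddle point, and barriers count from the reactant at its lowest located minimum. From electronic to Gibbs free energy a barrier adds three changes: zero-point energy, thermal enthalpy, and entropy times minus the temperature. 48.4 kcal/mol in electronic energy, 45.4 kcal/mol in free energy: a correction of -3.0 kcal/mol. One molecule keeps its translation and nearly all its rotation: the entropy term alone comes to -0.7 kcal/mol. Over 166 counted reactions of the class: a median of -3.4 kcal/mol, -4.2 kcal/mol to -2.7 kcal/mol for four in five; here it lies inside that range. For a further reaction of the class: its electronic barrier less 3.4 kcal/mol, margin 0.8 kcal/mol: enough in at least four of five counted reactions. What the median correction gives here, 45.0 kcal/mol, misses the computed 45.4 kcal/mol by 0.4 kcal/mol: inside the margin.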